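Read from left to right, `C/[CH:1]=[CH:6]/[CH:3]=[CH:8]/Cl.Clc1ccc(C[CH:5]=[O:7])cc1>>C[C@H:1]1[CH:6]=[CH:3][C@@H:8](Cl)[C@@H:5](Cc2ccc(Cl)cc2)[O:7]1` puts a methyl group on C1 and a chlorine atom on C8, the two ends of the chain C1, C6, C3, C8, while C6 and C3 between them each carry one hydrogen. In the partner, an aldehyde, C5 is the carbonyl carbon and O7 the carbonyl oxygen; C5 bears one hydrogen and a methylene group, and that methylene leads to a benzene ring with chlorine in the para position. Two bonds form, C8-C5 and C1-O7, and the product as drawn has a ring of six atoms that holds O7. C5-O7 drops to a single bond, C6-C1 and C8-C3 drop to single bonds, and C3-C6 gains double-bond character. As drawn, from left to right, this step is a hetero-Diels-Alder reaction of a diene with a heterodienophile.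

The saddle point and the minima on both sides were optimised at B3LYP-D3(BJ)/def2-SVP, and every other level discussed here is a single point on those geometries. At the saddle point the reacting atoms form a ring of six atoms, and its shape is endo. How high is the barrier at the geometry's own level? How far does that number differ at other levels, and what does the reaction energy come to at each?

What follows is electronic energy at B3LYP-D3(BJ)/def2-SVP in the gas phase, with each barrier counted from the separated molecules, wherever nothing else is named. On these structures the calculation gives a barrier of 12.5 kcal/mol in electronic energy above the separated molecules at B3LYP-D3(BJ)/def2-SVP in the gas phase. The step as a whole has a reaction energy that comes to -29.8 kcal/mol in electronic energy between the separate, relaxed molecules of the two sides at B3LYP-D3(BJ)/def2-SVP in the gas phase.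

The next single point keeps the functional and changes the basis set. Here the calculation arrives at a barrier of 12.6 kcal/mol in electronic energy above the separated molecules at B3LYP-D3(BJ)/6-31G(d)//B3LYP-D3(BJ)/def2-SVP in the gas phase. For the whole step it finds a reaction energy that comes to -29.5 kcal/mol in electronic energy between the separate, relaxed molecules of the two sides at B3LYP-D3(BJ)/6-31G(d)//B3LYP-D3(BJ)/def2-SVP in the gas phase. In direct terms, from B3LYP-D3(BJ)/def2-SVP to B3LYP-D3(BJ)/6-31G(d)//B3LYP-D3(BJ)/def2-SVP the barrier, counted from the separated molecules, moves by 0.1 kcal/mol: the two values count as about the same; both barriers are in electronic energy in the gas phase.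

What happens with another functional on the basis set of the geometry? This single point yields a barrier of 11.2 kcal/mol in electronic energy above the separated molecules at PBE0-D3(BJ)/def2-SVP//B3LYP-D3(BJ)/def2-SVP in the gas phase. The step as a whole then carries a reaction energy that comes to -37.1 kcal/mol in electronic energy between the separate, relaxed molecules of the two sides at PBE0-D3(BJ)/def2-SVP//B3LYP-D3(BJ)/def2-SVP in the gas phase. Set against the geometry's own level, from B3LYP-D3(BJ)/def2-SVP to PBE0-D3(BJ)/def2-SVP//B3LYP-D3(BJ)/def2-SVP the barrier, counted from the separated molecules, falls by 1.3 kcal/mol; both barriers are in electronic energy in the gas phase.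

The same functional appears once more, now on another basis set. This single point comes out as a barrier of 15.6 kcal/mol in electronic energy above the separated molecules at PBE0-D3(BJ)/def2-TZVP//B3LYP-D3(BJ)/def2-SVP in the gas phase. Beside it stands a reaction energy that comes to -31.5 kcal/mol in electronic energy between the separate, relaxed molecules of the two sides at PBE0-D3(BJ)/def2-TZVP//B3LYP-D3(BJ)/def2-SVP in the gas phase. Again against the geometry's own level, from B3LYP-D3(BJ)/def2-SVP to PBE0-D3(BJ)/def2-TZVP//B3LYP-D3(BJ)/def2-SVP the barrier, counted from the separated molecules, rises by 3.1 kcal/mol; both barriers are in electronic energy in the gas phase.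

Two further functionals share that basis set. What do they give? The level M06-2X/def2-TZVP yields a barrier of 20.2 kcal/mol in electronic energy above the separated molecules at M06-2X/def2-TZVP//B3LYP-D3(BJ)/def2-SVP in the gas phase. For the whole step there is a reaction energy that comes to -30.1 kcal/mol in electronic energy between the separate, relaxed molecules of the two sides at M06-2X/def2-TZVP//B3LYP-D3(BJ)/def2-SVP in the gas phase. Counted against the starting level, from B3LYP-D3(BJ)/def2-SVP to M06-2X/def2-TZVP//B3LYP-D3(BJ)/def2-SVP the barrier, counted from the separated molecules, rises by 7.7 kcal/mol; both barriers are in electronic energy in the gas phase.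

The last single point yields a barrier of 19.2 kcal/mol in electronic energy above the separated molecules at ωB97M-V/def2-TZVP//B3LYP-D3(BJ)/def2-SVP in the gas phase. With it comes a reaction energy that comes to -30.9 kcal/mol in electronic energy between the separate, relaxed molecules of the two sides at ωB97M-V/def2-TZVP//B3LYP-D3(BJ)/def2-SVP in the gas phase. Counted in the same way, from B3LYP-D3(BJ)/def2-SVP to ωB97M-V/def2-TZVP//B3LYP-D3(BJ)/def2-SVP the barrier, counted from the separated molecules, rises by 6.7 kcal/mol; both barriers are in electronic energy in the gas phase.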